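`C[N:6]1[CH:1]=[C:3](Cc2ccccc2)[C:5](=O)[C:8]1=[O:7]>>C/[N:6]=[CH:1]/[C:3](Cc1ccccc1)=[C:5]=O.[C-:8]#[O+:7]`

`CCO[C:3]1=[CH:1][N:6](C)[C:8](=[O:7])[C:5]1=O>>CCO[C:3](/[CH:1]=[N:6]/C)=[C:5]=O.[C-:8]#[O+:7]`

The two reactions shown share their class: either one, taken from left to right as drawn, is a loss of carbon monoxide from a pyrrole-2,3-dione to an imidoylketene.

The single change between the two structures is the group on C3: a benzyl group in the benzyl member, an ethoxy group in the ethoxy member. On the left-hand side of each reaction stands one molecule, a five-membered ring bearing two adjacent carbonyl groups. The ring atoms are N6, C1, C3, C5 and C8; C8 carries O7, and C3-C1 is the ring's carbon-carbon double bond. On the right-hand side stand two molecules: an open-chain imidoylketene and carbon monoxide, the latter made up of C8 and O7. In both members N6-C8 breaks and C8-C5 breaks, and the ring is gone. C8-O7 rises to a triple bond. N6-C1 rises to a double bond, C5-C3 rises to a double bond, and C3-C1 drops to a single bond. On each side the changed group sits on C3, an atom of both C3-C1 and C5-C3: the benzyl group through its methylene carbon, the ethoxy group through its oxygen. C3 is bonded to C5, an end of C8-C5; neither atom of N6-C8 is bonded to C3.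

Lower means further towards the negative; at 1.0 kcal/mol or less apart, two reaction energies are too close to call; only the medium changes; the reaction energies stay electronic and at B3LYP-D3(BJ)/def2-SVP; the four numbers rest on the structures optimised in the gas phase; both reaction energies are defined alike: the difference between the separate, relaxed molecules of the two sides, with the left-hand side subtracted. The benzyl member has a reaction energy of 39.0 kcal/mol in the gas phase, the ethoxy member one of 45.3 kcal/mol; the benzyl member's reaction energy is the lower of the two, by 6.3 kcal/mol. In a conductor-like polarizable continuum model of acetonitrile, 43.0 kcal/mol is computed as the reaction energy of the benzyl member, 48.6 kcal/mol as that of the ethoxy member; the difference comes to 5.6 kcal/mol, and the lower value belongs to the benzyl member. Subtracting the benzyl member's reaction energy from the ethoxy member's gives the energy of a formal exchange: the ethoxy member's reaction forwards, the benzyl member's backwards. From the gas phase to the conductor-like model of acetonitrile, +4.0 kcal/mol is the shift of the benzyl member's reaction energy and +3.3 kcal/mol that of the ethoxy member's: the difference goes from +6.3 kcal/mol to +5.6 kcal/mol, a change of 0.7 kcal/mol. For this class the count runs over 202 pairs, which draw on 139 reactions: this change of medium shifts a reaction energy by 4.5 kcal/mol and the difference within a pair by 0.7 kcal/mol, median sizes; in eight pairs out of ten the difference changes by at most 1.6 kcal/mol; 150 pairs can be ranked in the gas phase, and in the conductor-like model of acetonitrile the ranking is unchanged in 135, reversed in none and lost, as too close, in 15; this pair was itself counted. If the pair is a new one of this class, no correction is applied: the difference in the gas phase is taken over in the conductor-like model of acetonitrile, and eight times out of ten that misses by 1.6 kcal/mol or less; in 135 of the 150 ranked pairs the lower member stays the same; single reaction energies are shifted at least twice as much, 4.5 kcal/mol against 0.7 kcal/mol in the median; agreement between the two settings is counted; the accuracy of the continuum model is a separate matter. In this pair the difference changes by 0.7 kcal/mol, within the rule's 1.6 kcal/mol; the ranking is the same both times: the benzyl member lies lower in the gas phase and in the conductor-like model of acetonitrile.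

How often such an estimate holds was counted on some computed cases of the class; for further cases it may hold less often.

The gas-phase reaction energies are better taken from ωB97M-V/def2-TZVP, which on the same geometries gives +30.3 kcal/mol for the benzyl member and +34.4 kcal/mol for the ethoxy member.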